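`C=[CH:4]/[N:1]=[C:7](/C)[N:6](N)[CH3:2]`

Notes to self on a fragmentation, bonds up front. One bond forms: C4-H2. Three bonds break: C2-H2, N6-C7 and C4-N1. On top of that, C2-N6 rises to a double bond and C7-N1 goes from double to triple as drawn. The whole thing written out is `C=[CH:4]/[N:1]=[C:7](/C)[N:6](N)[CH3:2]>>N[N:6]=[CH2:2].C[C:7]#[N:1].C=[CH2:4]`.

Reading the reactant `C=[CH:4]/[N:1]=[C:7](/C)[N:6](N)[CH3:2]`: N1 carries the vinyl group through C4 and is double-bonded to C7. C7 has a methyl group and is singly bonded to N6. N6 carries an amino group and the methyl carbon C2, and H2 is one of the hydrogens on C2. Counting round, C4, N1, C7, N6, C2 and H2 make a loop, and the reacting atoms form a ring of six atoms at the transition state. H2 leaves C2 and lands on C4. C4 lets go of N1, which releases ethene, `C=C`. N6 lets go of C7, which leaves acetonitrile, `CC#N`, on one side and the hydrazone of formaldehyde, `C=NN`, on the other. One molecule goes in, three come out.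

Questions to carry along the path. Is there any stop on the way, or does it all happen in a single pass? Where on the path does the transition state sit? How far is the hydrogen transfer at the top compared with the N6-C7 cleavage? How high is the climb?

Conventions, so I do not have to look them up again: by bond order is meant the Wiberg bond order in the IAO basis, by charge the IAO charge. And for the energies: unless something else is named, an energy here is an electronic energy at B3LYP-D3(BJ)/def2-SVP in the gas phase, and a barrier is counted from the minimum at the reactant end of the path.

Shape of the path: the path runs in one stage.

Now walk it from the reactant end. The thing to look at near the beginning is where H2 stands between C2 and C4, and what the two breaking carbon-nitrogen single bonds of the loop look like: at 25% of the stretch of the path in which the bonds change the electronic energy at B3LYP-D3(BJ)/def2-SVP in the gas phase is 41.4 kcal/mol above the minimum at the reactant end of the path, with C4-H2 at 1.82 Å (bond order 0.07), C2-H2 at 1.11 Å (0.88), N6-C7 at 1.48 Å (0.96), C4-N1 at 1.64 Å (0.99).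

Next thing to locate is the top. In the calculation, the transition state lies at 55% of the stretch of the path in which the bonds change, and judged by how far the bond changes have come, the transition state is late. For the hydrogen at that point, C2-H2 and C4-H2 are about equally far along at the transition state. Setting the hydrogen transfer against the cleavage next to N6, C4-H2 is further along than N6-C7 at the transition state. For bookkeeping on each of these two bonds separately, C4-H2 is half changed at 50% of the stretch of the path in which the bonds change, and N6-C7 is half changed at 59% of that stretch.

How high is the top? The path's own level gives a barrier of 89.1 kcal/mol in electronic energy above the minimum at the reactant end of the path at B3LYP-D3(BJ)/def2-SVP in the gas phase. A single-point energy on the same geometry yields a barrier of 94.9 kcal/mol in electronic energy above the minimum at the reactant end of the path at ωB97M-V/def2-TZVP//B3LYP-D3(BJ)/def2-SVP in the gas phase.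

Then on to the product end. What to check there is whether H2 has settled on C4, and what separations remain between the three fragments across N6-C7 and C4-N1: at 97% of the stretch of the path in which the bonds change the electronic energy at B3LYP-D3(BJ)/def2-SVP in the gas phase is 53.5 kcal/mol above the minimum at the reactant end of the path, with C4-H2 at 1.08 Å (bond order 0.91), C2-H2 at 1.92 Å (0.04), N6-C7 at 2.18 Å (0.11), C4-N1 at 2.36 Å (0.06).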